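All that the forecaster had in front of it were the structures, the bonds that change, the level and the medium; it had no number of the calculation. The step in question is `CO[C:2]1=[CH:8][CH:3]=[CH:4]CC1.C[C:9]#[C:6]C=O>>CO[C@@:2]12CC[C@@H:4]([CH:3]=[CH:8]1)[C:6](C=O)=[C:9]2C`. As drawn, from left to right, this step is a Diels-Alder reaction with an alkyne as the dienophile. Turning an acyl group about its bond to the alkyne carbon can give more than one saddle point, and only one of them is given here, so its barrier is not shown to be the lowest; a check of eight reactions of amide, aldehyde, trifluoromethyl ketone and diester alkynes (b3lyp-d3bj with def2-svp, up to five starts each) found two to four, the two lowest about the same in height on six, close on two. Partner A is `CO[C:2]1=[CH:8][CH:3]=[CH:4]CC1`, which bears C2, C3, C4 and C8, and partner B is `C[C:9]#[C:6]C=O`, which bears C6 and C9.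

What can be read off the drawing? In partner A the methoxy group stands on C2, and C2 and C4 are the two ends of the chain C2, C8, C3, C4. In partner B, C9 bears the methyl group and C6 bears the aldehyde group. Two bonds form, C2-C9 and C4-C6. In the product C8-C3 rises to a double bond, C2-C8 and C3-C4 drop to single bonds, and C9-C6 is drawn double in place of triple.

From the structures alone, how would the two new bonds share the work? The forecaster reasoned that the methoxy group would push electron density toward C4 and make it the most nucleophilic carbon of partner A. It reasoned, mistakenly, that the aldehyde group would make C6 the more electrophilic end of partner B; that end is in fact C9, the carbon β to the aldehyde group. From that mistaken premise the forecaster concluded that C4-C6 would be the matched pairing and would be appreciably shorter at the transition state. The forecaster expected C2-C9 to stay long because, on the same premise, it would join the two less reactive ends. And the barrier? The forecaster thought that the supposed match and the cyclic diene would help, and it thought that the alkyne and the puckering of the ring would cost something. The forecaster concluded that the transition state would be central because bond formation would be partial.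

What must be established before any length is trusted? The optimised saddle point has a single imaginary frequency of 424i cm-1, and the path has a single stage. How wide is the gap between C2 and C9? The saddle point has a C2-C9 distance of 2.24 Å at the transition state. The forecast of 2.60 Å for C2-C9 was 0.36 Å too long. And the gap between C4 and C6? Here the structure has a C4-C6 distance of 2.24 Å. The forecast of 2.10 Å for C4-C6 was 0.14 Å too short, which counts as a hit. For scale, the path ends with a C2-C9 distance of 1.54 Å at the product end of the path and a C4-C6 distance of 1.52 Å.

A length needs a second measure beside it. By bond order is meant the Wiberg bond order in the IAO basis, by charge the IAO charge, at B3LYP-D3(BJ)/def2-SVP. The saddle point shows C2-C9 with a bond order of 0.31 at the transition state and C4-C6 with a bond order of 0.29. C2-C9 and C4-C6 are about equally far along at the transition state, and along the path C2-C9 and C4-C6 change together. The remaining bonds of partner A stand at C8-C3 with a bond order of 1.37 at the transition state, C2-C8 with a bond order of 1.38 and C3-C4 with a bond order of 1.49. The two alkyne carbons of partner B have C9-C6 with a bond order of 2.32. What does that come to as progress? The two forming bonds have made 31% of their change in bond order on average. The blind forecast that the transition state would be central does not hold: the transition state is early.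

How much charge has moved between the partners by then? Partner A has given up 0.17 e of charge at the transition state, and partner B has taken up 0.17 e of charge at the transition state.

Now the energies. The level is ωB97M-V/def2-TZVP//B3LYP-D3(BJ)/def2-SVP in the gas phase, the energies are given in electronic energy and a barrier is counted from the separated molecules, unless something else is named. Between the two ends of the path stands a -49.1 kcal/mol reaction energy between the separate, relaxed molecules of the two sides, in electronic energy at ωB97M-V/def2-TZVP//B3LYP-D3(BJ)/def2-SVP in the gas phase. Which orbital pair lies closer? The gap from the HOMO of partner A to the LUMO of partner B at B3LYP-D3(BJ)/def2-SVP, 3.5 eV, is smaller than the gap from the HOMO of partner B to the LUMO of partner A at B3LYP-D3(BJ)/def2-SVP, 7.0 eV. What is paid to bend the partners into shape? The electronic distortion energy of partner B at B3LYP-D3(BJ)/def2-SVP in the gas phase, 15.6 kcal/mol, is smaller than that of partner A, 19.7 kcal/mol. Against that stands an electronic interaction energy of -20.9 kcal/mol between the two distorted partners at the transition state at B3LYP-D3(BJ)/def2-SVP in the gas phase.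

How high, then, is the climb? One figure is a 14.3 kcal/mol barrier above the separated molecules, in electronic energy at B3LYP-D3(BJ)/def2-SVP in the gas phase. The figure to judge by is a 20.9 kcal/mol barrier above the separated molecules, in electronic energy at ωB97M-V/def2-TZVP//B3LYP-D3(BJ)/def2-SVP in the gas phase. The blind forecast of 20.0 kcal/mol for the barrier in electronic energy above the separated molecules at ωB97M-V/def2-TZVP//B3LYP-D3(BJ)/def2-SVP in the gas phase was 0.9 kcal/mol too low, which counts as a hit.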